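Let me put the step down as drawn: `O=[C:4]=[CH:2]/[CH:3]=[C:1](/c1ccc(Cl)cc1)[CH:8]=[CH2:5]>>O=[C:4]1[CH2:5][CH:8]=[C:1](c2ccc(Cl)cc2)[CH:3]=[CH:2]1`.

One bond has to be made: C4-C5 forms. No bond breaks outright. The rest is a shift of bond order along the chain. C2-C3 rises to a double bond, and C1-C8 rises to a double bond. C4-C2, C3-C1 and C8-C5 each drop to a single bond. C5 starts as a methylene end and finishes as a methylene inside the ring. The chlorophenyl group stays on C1. The drawn product has a six-membered ring.

As drawn, from left to right, this step is a six-electron ring closure of a dienylketene to a cyclohexa-2,4-dienone.

So what is the barrier of this step? Which number do I quote for one saddle point? Does that number move when I change the kind of energy? Does it move when I change the level? I start from the bare electronic energy.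

I fix my terms now: what follows is electronic energy at ωB97M-V/def2-TZVP on geometries from B3LYP-D3(BJ)/def2-SVP in the gas phase wherever nothing else is named, with each barrier counted from the minimum at the reactant end of the path. On those terms the step has a barrier of 10.7 kcal/mol in electronic energy above the minimum at the reactant end of the path at ωB97M-V/def2-TZVP//B3LYP-D3(BJ)/def2-SVP in the gas phase.

Now I go from one kind of energy to the next. Zero-point energy comes first, and the calculation places the step at a barrier of 10.6 kcal/mol in electronic energy with zero-point energy above the minimum at the reactant end of the path at ωB97M-V/def2-TZVP//B3LYP-D3(BJ)/def2-SVP in the gas phase. I note the shift as well: going from electronic energy to electronic energy with zero-point energy at B3LYP-D3(BJ)/def2-SVP in the gas phase moves the barrier, counted from the minimum at the reactant end of the path, by 0.1 kcal/mol, which counts as about the same.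

Next comes enthalpy, with a barrier of 9.9 kcal/mol in enthalpy above the minimum at the reactant end of the path at ωB97M-V/def2-TZVP//B3LYP-D3(BJ)/def2-SVP in the gas phase. Its shift comes with it: going from electronic energy to enthalpy at B3LYP-D3(BJ)/def2-SVP in the gas phase moves the barrier, counted from the minimum at the reactant end of the path, by 0.8 kcal/mol, which counts as about the same.

The next quantity is the one that enters the rate constant of a step: what it costs to reach the saddle point with all thermal terms counted.

Harmonic modes give me a barrier of 11.8 kcal/mol in free energy (harmonic, 1 atm) above the minimum at the reactant end of the path at ωB97M-V/def2-TZVP//B3LYP-D3(BJ)/def2-SVP in the gas phase. Going from electronic energy to free energy (harmonic, 1 atm) at B3LYP-D3(BJ)/def2-SVP in the gas phase raises the barrier, counted from the minimum at the reactant end of the path, by 1.1 kcal/mol. I treat the low modes separately and get a barrier of 11.5 kcal/mol in free energy (low modes after Grimme, 1 atm) above the minimum at the reactant end of the path at ωB97M-V/def2-TZVP//B3LYP-D3(BJ)/def2-SVP in the gas phase.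

Now the standard state. The harmonic treatment gives a barrier of 11.8 kcal/mol in free energy (harmonic, 1 M) above the minimum at the reactant end of the path at ωB97M-V/def2-TZVP//B3LYP-D3(BJ)/def2-SVP in the gas phase. The low-mode treatment gives a barrier of 11.5 kcal/mol in free energy (low modes after Grimme, 1 M) above the minimum at the reactant end of the path at ωB97M-V/def2-TZVP//B3LYP-D3(BJ)/def2-SVP in the gas phase.

That settles the kinds of energy, so I turn to the level of theory. Keeping the structures of the saddle point and of the minima on both sides as B3LYP-D3(BJ)/def2-SVP gave them, the barrier in electronic energy above the minimum at the reactant end of the path in the gas phase is 6.8 kcal/mol at B3LYP-D3(BJ)/def2-SVP, 9.6 kcal/mol at M06-2X/6-31G(d), 10.6 kcal/mol at ωB97X-D/6-311+G(d,p), 10.7 kcal/mol at ωB97X-D/def2-TZVP and 10.7 kcal/mol at ωB97M-V/def2-TZVP.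

I take each against the level of the geometry, one at a time. Starting with the small basis, going from B3LYP-D3(BJ)/def2-SVP to M06-2X/6-31G(d)//B3LYP-D3(BJ)/def2-SVP, in electronic energy in the gas phase, raises the barrier, counted from the minimum at the reactant end of the path, by 2.7 kcal/mol. Then, going from B3LYP-D3(BJ)/def2-SVP to ωB97X-D/6-311+G(d,p)//B3LYP-D3(BJ)/def2-SVP, in electronic energy in the gas phase, raises the barrier, counted from the minimum at the reactant end of the path, by 3.8 kcal/mol. Finally, going from B3LYP-D3(BJ)/def2-SVP to ωB97X-D/def2-TZVP//B3LYP-D3(BJ)/def2-SVP, in electronic energy in the gas phase, raises the barrier, counted from the minimum at the reactant end of the path, by 3.9 kcal/mol.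

Last, I look at where the step leads.

The step shows a -28.2 kcal/mol reaction energy in electronic energy between the minima at the two ends of the path at B3LYP-D3(BJ)/def2-SVP in the gas phase.

It also shows a -28.8 kcal/mol reaction energy in electronic energy between the minima at the two ends of the path at ωB97M-V/def2-TZVP//B3LYP-D3(BJ)/def2-SVP in the gas phase.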